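The forecaster's first thought on seeing `C[CH:5]=[CH2:7].C=[C:2](C)[NH:6]N>>C=[C:2](C)[CH2:7][CH:5](C)[NH:6]N` was that a nitrogen substituent on a vinyl carbon would be exchanged for a carbon substituent. Read the drawing with me: C2-C7 forms, N6-C5 forms, N6-C2 breaks, and C5-C7 drops to a single bond. C2 keeps its methyl group and its double bond to the methylene end.

What do you make of that with no computer at hand? The forecaster reasoned that all the action would sit in one four-membered array of C2, N6, C5 and C7. It concluded that the alkene would insert into the carbon-nitrogen single bond in one concerted motion.

And what would that cost? The forecaster reasoned that such an exchange would lack any orbital pathway that lowers the cost. It argued that the barrier would be set by breaking a strong vinyl-nitrogen bond and the alkene pi bond. The two forming bonds would give only partial compensation at the crossing point. The forecaster judged that the methyl on C2 and the donation from N6 would weaken N6-C2 too slightly to change the character of the step, but it was mistaken to count the donation as weakening, since donation from N6 into the vinyl group strengthens that bond. It reasoned its way from these costs to one figure for the barrier.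

What about the geometry? Both new bonds should be partly made at the saddle point. The forecaster reasoned that C2-C7 would be the longer of the two because carbon-carbon bonds would form over a larger distance and nitrogen would be the stronger nucleophile. It expected a central structure, roughly midway between reactant and product.

Now turn to the calculation. For the names you will need, partner A is `C=[C:2](C)[NH:6]N`, which bears C2 and N6, and partner B is `[CH2:7]=[CH:5]C`, which bears C5 and C7. Which pair of frontier orbitals lies closest? The gap from the HOMO of partner A to the LUMO of partner B at B3LYP-D3(BJ)/def2-SVP, 5.9 eV, is smaller than the gap from the HOMO of partner B to the LUMO of partner A at B3LYP-D3(BJ)/def2-SVP, 7.9 eV.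

Before any energy, you need one convention: barriers are counted from the separated molecules; unless something else is named they are given in electronic energy, in the gas phase, at ωB97M-V/def2-TZVP//B3LYP-D3(BJ)/def2-SVP. What does the climb cost each partner? The 24.3 kcal/mol of electronic energy to distort partner A, the 26.2 kcal/mol of electronic energy to distort partner B and the electronic interaction energy of 6.9 kcal/mol between them add up to the barrier of 57.4 kcal/mol in electronic energy above the separated molecules at B3LYP-D3(BJ)/def2-SVP in the gas phase. And the height of the climb? The calculation arrives at a 60.5 kcal/mol barrier in electronic energy above the separated molecules at ωB97M-V/def2-TZVP//B3LYP-D3(BJ)/def2-SVP in the gas phase. The blind forecast of 68.0 kcal/mol for the barrier in electronic energy above the separated molecules at ωB97M-V/def2-TZVP//B3LYP-D3(BJ)/def2-SVP in the gas phase lies 7.5 kcal/mol over the calculated value.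

Now look at the saddle point itself, which has a single imaginary frequency of 374i cm-1. Begin with the carbon-carbon contact: the optimised structure shows C2-C7 measuring 2.30 Å at the transition state. The forecast of 2.15 Å for C2-C7 is 0.15 Å shorter than the calculated value and counts as a hit. What of the carbon-nitrogen contact that is forming? Here the saddle point shows N6-C5 measuring 1.64 Å. The forecast of 2.05 Å for N6-C5 is 0.41 Å longer than the calculated value. For the bond that breaks, the path offers N6-C2 measuring 1.40 Å at the reactant end of the path and then N6-C2 measuring 1.50 Å at the transition state.

Which atoms move in the imaginary mode? Of the stretching of the three forming and breaking bonds in the imaginary mode, C2-C7 makes up 57%, and of the stretching of the three forming and breaking bonds in the imaginary mode, N6-C5 makes up 42%.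

How far has each bond come? You need a yardstick for that: the bond orders are of Wiberg's kind, in the IAO basis, at B3LYP-D3(BJ)/def2-SVP. C2-C7 has covered 30% of the way to its product bond order at the transition state, N6-C5 has covered 71% of the way to its product bond order, and N6-C2 has covered 20% of the way to its product bond order. The three forming and breaking bonds have made 40% of their change in bond order on average. Where, then, does the whole structure sit along the path? The blind forecast that the transition state would be central holds: the saddle point is central.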